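Reading the drawing first: `CCC[N-:1]/[N+:7](C)=[N:9]/C.C[CH:8]=[CH2:3]>>CCC[N:1]1[N:7](C)[N:9](C)[CH2:3][C@H:8]1C`. The three-nitrogen chain has a propyl group on N1, which carries the formal negative charge. A methyl sits on the middle nitrogen N7, which carries the formal positive charge, and another methyl sits on the end nitrogen N9. The alkene has a methyl on C8, while C3 is a bare methylene end. As drawn, from left to right, this step is a 1,3-dipolar cycloaddition of an azimine to an alkene.

The new bonds are N9-C3 and N1-C8. N9-N7 drops to a single bond, and so does C3-C8. The product ring holds N1, N7, N9, C3 and C8. The path here is the exo one.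

From the structures one would expect this dipole to react readily even with a plain alkene. Three alkyl groups on it should raise its energy and make it more nucleophilic. The forecaster judged the methyl on the alkene a small effect. The forecaster reasoned that two sigma bonds would replace two pi bonds, one of them a weak nitrogen-nitrogen pi bond. Loss of the dipole's charges should push the same way. Lone-pair repulsion among three adjacent nitrogens and the ring itself were expected to temper that.

Now for figures: what follows is electronic energy at ωB97M-V/def2-TZVP on geometries from B3LYP-D3(BJ)/def2-SVP in the gas phase, with each barrier counted from the separated molecules, wherever nothing else is named. The exo saddle point stands at a barrier of 20.7 kcal/mol above the separated molecules, in electronic energy at ωB97M-V/def2-TZVP//B3LYP-D3(BJ)/def2-SVP in the gas phase. The blind forecast of 14.0 kcal/mol for the barrier in electronic energy above the separated molecules at ωB97M-V/def2-TZVP//B3LYP-D3(BJ)/def2-SVP in the gas phase was 6.7 kcal/mol too low.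

Zero-point energy is the vibrational energy a molecule keeps even in its lowest vibrational state. With that term counted, the step shows a barrier of 22.7 kcal/mol above the separated molecules, in electronic energy with zero-point energy at ωB97M-V/def2-TZVP//B3LYP-D3(BJ)/def2-SVP in the gas phase. Enthalpy comes next, with a barrier of 21.8 kcal/mol above the separated molecules, in enthalpy at ωB97M-V/def2-TZVP//B3LYP-D3(BJ)/def2-SVP in the gas phase. Free energy gives a barrier of 35.8 kcal/mol above the separated molecules, in free energy (harmonic, 1 atm) at ωB97M-V/def2-TZVP//B3LYP-D3(BJ)/def2-SVP in the gas phase. The treatment of low modes brings a barrier of 35.9 kcal/mol above the separated molecules, in free energy (low modes after Grimme, 1 atm) at ωB97M-V/def2-TZVP//B3LYP-D3(BJ)/def2-SVP in the gas phase. The standard state is the last choice, and it brings a barrier of 34.0 kcal/mol above the separated molecules, in free energy (low modes after Grimme, 1 M) at ωB97M-V/def2-TZVP//B3LYP-D3(BJ)/def2-SVP in the gas phase.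

Back to bare electronic energy, for the choice of method. Level after level on the same structures (the saddle point and the minima on both sides, from B3LYP-D3(BJ)/def2-SVP), the barrier in electronic energy above the separated molecules in the gas phase reads 16.1 kcal/mol at B3LYP-D3(BJ)/def2-SVP, 18.1 kcal/mol at M06-2X/6-311+G(d,p), 18.6 kcal/mol at PBE0-D3(BJ)/def2-TZVP, 22.5 kcal/mol at ωB97X-D/def2-TZVP and 20.7 kcal/mol at ωB97M-V/def2-TZVP.

Solvent comes last. The barrier, counted from the separated molecules, rises by 2.5 kcal/mol on the way from the gas phase into a conductor-like polarizable continuum model of acetonitrile, at B3LYP-D3(BJ)/def2-SVP, in electronic energy. The second solvent comes next: the barrier, counted from the separated molecules, rises by 1.4 kcal/mol on the way from the gas phase into a conductor-like polarizable continuum model of toluene, at B3LYP-D3(BJ)/def2-SVP, in electronic energy.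

The step ends with a reaction energy that comes to -27.5 kcal/mol between the minima at the two ends of the path, in electronic energy at ωB97M-V/def2-TZVP//B3LYP-D3(BJ)/def2-SVP in the gas phase. Beside it stands a reaction energy that comes to -36.5 kcal/mol between the separate, relaxed molecules of the two sides, in electronic energy at ωB97M-V/def2-TZVP//B3LYP-D3(BJ)/def2-SVP in the gas phase. The blind forecast of -35.0 kcal/mol for the reaction energy in electronic energy between the separate, relaxed molecules of the two sides at ωB97M-V/def2-TZVP//B3LYP-D3(BJ)/def2-SVP in the gas phase was 1.5 kcal/mol too high, which counts as a hit.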